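Both sides of this step share every bond, every ring and the same drawing: `c1[c:7]([Cl:4])[c:5]([cH:2]cc1Cl)-[c:1]1[n:6]c2ccccc2[n:3]1[CH2:9]c1[n+](-c2ccc(OC)cc2)noc1[O-]`. C1 sits in a five-membered ring between N3 and N6, and that ring is fused to a benzene ring. C5 belongs to a separate six-membered aromatic ring, which carries a chlorine on the carbon opposite C5. The motion is a rotation around the bond linking two aromatic rings, by way of the flat form. Around C1-C5, C7 bears a chlorine, C2 bears a hydrogen, N3 bears a methylene carbon and N6 is bare. That carbon, which holds H9, links N3 to a second five-membered ring built from two nitrogens, one oxygen and two carbons. This ring bears an oxide on one carbon and, on one nitrogen, a benzene ring with a methoxy group opposite the point of attachment. The energies and structures were taken from OrbMol v2, a neural network potential. The drawing leaves several matters open. How far do the two ring planes swing during the turn? Which atoms meet on each edge as the rings pass? How high does the barrier lie, and where does the end lie against the start? In the flat form N3 lines up with C2, and N6 with C7. The angle between the two ring planes goes from about 65° in the form it leaves to 7° in the transition state and to about 70° in the form it reaches. The torsion N3-C1-C5-C7 is 172° in the transition state. The potential stands in for ωB97M-V/def2-TZVPD. On the edge where N3 faces C2, the closest contact at the saddle point is H9···H2 at 1.94 Å. Where N6 passes C7, N6···Cl4 closes to 2.86 Å at the saddle. C1-C5 is 1.48 Å at all three points. The angle C1-C5-C2 reads 121° at the transition state, against 119° in the form it leaves and 119° in the form it reaches. The zero is the first minimum, in gas-phase electronic energy. The passage from the form it leaves requires a climb of 10.9 kcal/mol to the saddle point. The path started from a single initial conformer. The end lies at 0.3 kcal/mol against the start, which counts as level. A second flat form, N3 beside C7, was left out.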